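The bonds to account for are those of `COC(=O)[C@@:3]12C[C@@](C)(Cl)[C@@H:9]([CH:5]=[CH:2]1)[O:4][C:1]2=O>>COC(=O)[C:3]1=[CH:2][CH:5]=[CH:9][C@](C)(Cl)C1.O=[C:1]=[O:4]`: C3-C1 and C9-O4 are the two that break. The step drawn here, read from left to right, is a retro-Diels-Alder loss of carbon dioxide from the bicyclic adduct of a 2-pyrone and an alkene.

The reactant `COC(=O)[C@@:3]12[CH:2]=[CH:5][C@@H:9]([O:4][C:1]1=O)[C@](C)(Cl)C2` is a bridged bicycle with C3 and C9 as its bridgeheads, and three bridges of two atoms each join them. One bridge is the pair C2 and C5, joined by a double bond. Another is the lactone link, made up of the carbonyl carbon C1 and the ring oxygen O4. The remaining bridge consists of a methylene group and a quaternary carbon that bears a chlorine atom and a methyl group. C3, C2, C5, C9, the quaternary carbon and the methylene carbon make up a six-membered carbocycle.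

At the reacting atoms, C3 bears the methyl ester group and is bonded to the methylene carbon, C2 and C1. C9 bears one hydrogen and is bonded to C5, O4 and the quaternary carbon, so the carbon with the chlorine atom and the methyl group stands directly next to C9. C2 and C5 carry one hydrogen each. C1 carries its carbonyl oxygen, and O4 is bonded to C1 and C9.

Breaking C3-C1 and C9-O4 releases the bridge of C1 and O4 as `O=[C:1]=[O:4]`, and O4-C1 rises to a double bond in that molecule. No bond is drawn between atoms that were apart in the reactant. In the carbocycle, C3-C2 rises to a double bond, C5-C9 rises to a double bond, and C2-C5 drops to a single bond. The ring that remains is the cyclohexadiene `COC(=O)[C:3]1=[CH:2][CH:5]=[CH:9][C@](C)(Cl)C1`, whose double bonds C3-C2 and C5-C9 are conjugated through C2-C5. The ester group stays on C3, and its carbonyl group is conjugated with the diene as drawn. C3 and C9 are stereocentres in the reactant and alkene carbons in the product, while the quaternary carbon remains a stereocentre. The chlorine atom, the methyl group and the ester group keep their bonds as drawn.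

A bond's progress is the share made of its change in Wiberg bond order from end to end of the path; the energies, electronic, in the gas phase, at B3LYP-D3(BJ)/def2-SVP, count from the minimum at the reactant end of the path. This step's barrier is 28.9 kcal/mol and its reaction energy -16.7 kcal/mol. At the saddle point C3-C1 measures 1.82 Å (bond order 0.56) and C9-O4 measures 2.14 Å (bond order 0.28). At the saddle point the two breaking bonds have come 53% of their way on the mean; its class, 246 steps computed alike, has a median of 54%, with eight of ten from 53% to 55%: this step lies at the lower edge of that span, within a point of its end. Of these steps the half with a reaction energy of -9.5 kcal/mol or under has its saddle points at a median of 54%, the other half at 54%: within a point of each other: in this class the two halves do not part; this step is of the more downhill half. Its class beside two others computed alike, in the order of their median reaction energies; each gives that median and the median of how far the bonds have come at the saddle points: a 1,3-dipolar cycloaddition of a nitrile ylide to an alkyne, 207 steps: -86.8 kcal/mol, 19%; this step's class, 246 steps: -9.5 kcal/mol, 54%; a 1,3-dipolar cycloaddition of nitrous oxide to an alkene, 79 steps: +0.9 kcal/mol, 42%. Over the steps of this step's class the bond in C3-C1's place is the further along at the saddle point in 0 of every 100, the one in C9-O4's place in 100; in 0 the two are level or no call can be made; in this step C9-O4 is the further along. Within one point of the median of this step's class: there lie eight of ten or more of its steps, and so much a next step of the class has to allow for. With the geometries unchanged, a better level, ωB97M-V/def2-TZVP, gives this step a barrier of 36.7 kcal/mol and a reaction energy of -11.7 kcal/mol. At ωB97M-V/def2-TZVP the median reaction energy for the 1,3-dipolar cycloaddition of nitrous oxide to an alkene would be about -5 kcal/mol in place of +0.9 kcal/mol, so over half of the steps counted for it are downhill, not uphill.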